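Which atoms and bonds change when this bicyclic adduct gives off carbon dioxide?

Read the groups at the reacting atoms straight from the drawing, `C=CC[C@@H]1C[C@@H:4]2[C:2](C(=O)OC)=[CH:3][C@H:5]1[C:1](=O)[O:8]2>>C=CC[C@@H]1C[CH:4]=[C:2](C(=O)OC)[CH:3]=[CH:5]1.O=[C:1]=[O:8]`: C4 carries one hydrogen and the ring oxygen O8, C5 carries one hydrogen and the carbonyl carbon C1, C2 bears the methyl ester group, and C3 bears one hydrogen. The step drawn here, read from left to right, is a retro-Diels-Alder loss of carbon dioxide from the bicyclic adduct of a 2-pyrone and an alkene.

The left side is a single molecule, `C=CC[C@@H]1C[C@@H:4]2[C:2](C(=O)OC)=[CH:3][C@H:5]1[C:1](=O)[O:8]2`. Its bridgehead atoms are C4 and C5, and three bridges of two atoms each join them: C2 and C3, linked by a double bond; O8 and C1; and a pair of unlabelled ring carbons. Of that pair, the methylene carbon is bonded to C4, and the carbon bonded to C5 carries one hydrogen and the allyl group.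

The right side holds two molecules. One is `C=CC[C@@H]1C[CH:4]=[C:2](C(=O)OC)[CH:3]=[CH:5]1`, a six-membered carbon ring with two double bonds. The other is `O=[C:1]=[O:8]`, built from C1, O8 and the carbonyl oxygen of C1.

Two bonds are gone on the product side: C5-C1 breaks and C4-O8 breaks. No new bond joins atoms that were apart on the left. C3-C5 rises to a double bond, C2-C4 rises to a double bond, and O8-C1 rises to a double bond, while C3-C2 drops to a single bond.

The energies are electronic, in the gas phase; a reaction energy is the difference between the separate, relaxed molecules of the two sides; one set of geometries, optimised at B3LYP-D3(BJ)/def2-SVP, serves both levels. At B3LYP/def2-SVP this step's reaction energy is -7.2 kcal/mol; at B3LYP-D3(BJ)/def2-SVP it is -2.2 kcal/mol; the shift is +5.0 kcal/mol. In this class, with 384 steps counted, the shift has a median of +6.2 kcal/mol, eight of ten from +5.5 kcal/mol to +7.2 kcal/mol; this step, one of those counted, lies under that span. For a further step in this class, the reaction energy at B3LYP-D3(BJ)/def2-SVP is estimated as the one at B3LYP/def2-SVP plus 6.2 kcal/mol, give or take 1.0 kcal/mol (how far that span reaches from its median); what the margin covers is the shift's spread among the counted steps, not the error of either level. Worked on this step, -7.2 kcal/mol plus 6.2 kcal/mol makes -1.0 kcal/mol, where B3LYP-D3(BJ)/def2-SVP gives -2.2 kcal/mol; the difference, 1.2 kcal/mol, is outside the margin.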